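Start with what sits at the reacting atoms in `CC[C:4](C)=[N+:7]=[N-:9].CC(=O)[C:1]#[CH:2]>>CC[C@@:4]1(C)[N:7]=[N:9][CH:2]=[C:1]1C(C)=O`: C4 carries an ethyl group and a methyl group, C1 carries an acetyl group, and C2 carries a hydrogen. The step drawn here, read from left to right, is a 1,3-dipolar cycloaddition of a diazo compound to an alkyne.

What are the two molecules? One holds a chain of three atoms, C4, N7 and N9, with a double bond from C4 to N7 and another from N7 to N9. Formal charges are drawn on the two nitrogens: plus on N7, minus on N9. N9 is the terminal atom of the chain and carries nothing else. The other molecule holds a triple bond between C1 and C2. The carbonyl carbon of the acetyl group is bonded directly to C1, and C2 is the end of the alkyne.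

Which atoms meet? The two ends of the chain, C4 and N9, pair with the two alkyne carbons. C4-C1 forms, so the carbon with the ethyl and methyl groups is joined to the carbon with the acetyl group. N9-C2 forms, so the terminal nitrogen is joined to the carbon with the hydrogen.

And the bonds already there? C4-N7 drops to a single bond. C1-C2 drops to a double bond. N7-N9 is drawn as a double bond on both sides of the arrow.

What do you get? A five-membered ring of C4, N7, N9, C2 and C1, drawn with no formal charges. C4 now bears four different substituents, the ethyl group, the methyl group, N7 and C1, and the product is drawn with one configuration at that carbon.

Counted from the separated molecules; in this class two molecules meet at the saddle point; all at B3LYP-D3(BJ)/def2-SVP in the gas phase, the geometries and harmonic frequencies too. Vibrations keep half a quantum each even at absolute zero: the zero-point energy; its change on the way to the saddle point goes into the barrier. 2.4 kcal/mol in electronic energy, 3.6 kcal/mol with zero-point energy: a correction of +1.2 kcal/mol. 227 reactions of the class are counted: their median correction is +0.8 kcal/mol, and four of five run from +0.5 kcal/mol to +1.2 kcal/mol. A margin of 0.4 kcal/mol around the electronic barrier plus 0.8 kcal/mol took in at least four in five of these reactions: keep it for a further reaction. Here: 2.4 kcal/mol plus 0.8 kcal/mol makes 3.2 kcal/mol, against 3.6 kcal/mol computed: 0.4 kcal/mol apart, inside the margin.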